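The groups at the reacting atoms can be read straight off the drawing: `CCC[C:6]#[N+:2][S-:8].FC(F)(F)[C:7]#[CH:5]>>CCC[c:6]1[n:2][s:8][cH:5][c:7]1C(F)(F)F`. On the left stands `CCC[C:6]#[N+:2][S-:8]`, with C6, N2 and S8 in a row. C6 carries a propyl chain, attached through its methylene end. N2 bears a formal positive charge and has C6 and S8 as its two neighbours. S8 bears a formal negative charge and is bonded to N2 alone. In the partner, `[CH:5]#[C:7]C(F)(F)F`, C7 carries a trifluoromethyl group and C5 carries one hydrogen.

The step drawn here, read from left to right, is a 1,3-dipolar cycloaddition of a nitrile sulfide to an alkyne.

Which new bonds does the drawing demand? Two bonds form, C6-C7 and S8-C5. Each new bond joins an end of the nitrile sulfide to an end of the alkyne. C6 is linked to the carbon with the trifluoromethyl group, and S8 to the carbon with the hydrogen.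

What do the new bonds link? C6-C7 joins two carbons, and each of them bears a group: the propyl chain on one, the trifluoromethyl group on the other. S8-C5 joins a sulfur that bears no group to a carbon that bears a hydrogen.

What becomes of the old neighbours? C6 remains bonded to N2, N2 to S8, and C7 to C5. C6-N2 is drawn as a triple bond on the left and as a ring bond on the right. C7-C5 is likewise a triple bond on the left and a ring bond on the right.

What does the product look like? It is `CCC[c:6]1[n:2][s:8][cH:5][c:7]1C(F)(F)F`, and it has a ring of five atoms: one sulfur, one nitrogen and three carbons. Going round the ring, the order is C6, N2, S8, C5, C7, and back to C6. The propyl chain stands on C6 and the trifluoromethyl group on C7, so these two groups sit on neighbouring ring atoms. The hydrogen remains on C5, the ring neighbour of S8.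

What of the formal charges? The product is drawn with none, on N2 or on S8.

How far a bond has come means the share that it has made of its change in Wiberg bond order between the path's two ends; energies are electronic, at B3LYP-D3(BJ)/def2-SVP, in the gas phase, counted from the complex of the two partners.

9.2 kcal/mol up to the saddle point, -79.3 kcal/mol from end to end of the path.

The saddle point in numbers: C6-C7 2.41 Å (bond order 0.19) and S8-C5 2.66 Å (bond order 0.26).

18%: so far, on the mean, the two forming bonds have come at the saddle point; over 205 steps of the class, computed alike, the median is 18%, and the middle eight tenths run from 16% to 20%: this step lies inside that span.

Of these steps the half with a reaction energy of -75.4 kcal/mol or under has its saddle points at a median of 17%, the other half at 19%: in this class the bonds have come less far at the saddle points of the more downhill steps; this step is of the more downhill half.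

Three classes, computed alike and ordered by their median reaction energies, each with that median and, behind it, the median of how far the bonds have come at its saddle points: this step's class, 205 steps: -75.4 kcal/mol, 18%; a 6 pi electrocyclic ring closure, 174 steps: -22.7 kcal/mol, 40%; a loss of dinitrogen from a 2,5-disubstituted tetrazole to a nitrile imine, 74 steps: +20.4 kcal/mol, 68%.

Eight of ten or more of the steps of this step's class keep within 2 points of its median; allow for as much on a next step of the class; less far the more downhill that next step is.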